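Student: How high is the barrier when `O=C1[C@H](O)C1(O)O` opens to `O=CC(O)=C(O)O`, and what does the transition state look like?

Tutor: Let us begin with what a forecaster could see and what was hidden. Visible were the two drawn structures, the bonds that change, the level and the medium. Hidden was every number of the calculation. The labelled reaction is `O=[C:7]1[C:4](O)(O)[C@H:1]1O>>O=[CH:7][C:1](O)=[C:4](O)O`. The reactant is a three-membered ring made of C1, C4 and C7. C7 carries the carbonyl oxygen, C4 carries two hydroxyl groups, and C1 carries one hydroxyl group and H1. In the product the ring is gone, the former H1 stands on C7 as part of an aldehyde, and C1 and C4 are joined by a double bond. To get there, C7-H1 forms, C1-H1 breaks and C4-C7 breaks, while C4-C1 rises to a double bond.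

From this the forecaster reasoned toward a barrier. It reasoned that the hydroxyl group on C1 would make H1 easier to hand over and would steady C1 as the hydrogen leaves. The two hydroxyl groups on C4 were thought to weaken the ring bond to C7. The carbonyl carbon should, in the forecaster's view, take up the hydrogen readily. The forecaster argued that all of this would bring the barrier down, yet it reasoned that moving a hydrogen while a carbon-carbon bond opens would still cost a good deal of reorganisation. For the geometry, the forecaster pictured the hydrogen roughly midway between its two carbons. It expected the ring bond, assumed to be weak and, mistakenly, long from the start (a cyclopropanone's ring bonds to the carbonyl carbon are strained but not long), to be strongly stretched at the saddle point. The forecaster thought that the opening of the ring and the conjugation of the product would place the transition state in the middle of the path.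

Now to the calculation, geometry first. At the saddle point the reacting atoms form a ring of four atoms. The bond that gives up the hydrogen starts from a C1-H1 distance of 1.10 Å at the reactant end of the path, and the optimised saddle point has a C1-H1 distance of 1.60 Å at the transition state. On that length, the forecast of 1.34 Å for C1-H1 was 0.26 Å too short. On the receiving side the hydrogen stands at a C7-H1 distance of 1.26 Å, against a C7-H1 distance of 1.11 Å at the product end of the path. The ring bond comes next: it begins with a C4-C7 distance of 1.50 Å at the reactant end of the path and reaches a C4-C7 distance of 1.68 Å at the transition state. The forecast of 1.92 Å for C4-C7 was 0.24 Å too long.

How far has each bond come? A word on the measure: the charges are IAO charges and the bond orders are of Wiberg's kind, in the IAO basis, at B3LYP-D3(BJ)/def2-SVP. By that measure C1-H1 stands at 71% of its change in bond order at the transition state, and C7-H1 stands at 57% of its change in bond order. For the ring bond, C4-C7 stands at 29% of its change in bond order. Along the path C4-C7 lags behind C1-H1, and along the path the bonds change in one stage. Over all of them, the three forming and breaking bonds have made 53% of their change in bond order on average at the transition state. As to where the saddle point lies, the blind forecast that the transition state would be central holds: the saddle point is central.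

That leaves the energy you asked about. The convention is this: barriers are counted from the minimum at the reactant end of the path; unless something else is named they are given in electronic energy, in the gas phase, at ωB97M-V/def2-TZVP//B3LYP-D3(BJ)/def2-SVP. The ring opening has a reaction energy in electronic energy between the minima at the two ends of the path at ωB97M-V/def2-TZVP//B3LYP-D3(BJ)/def2-SVP in the gas phase that comes to -35.5 kcal/mol. The climb to the saddle point is a barrier in electronic energy above the minimum at the reactant end of the path at ωB97M-V/def2-TZVP//B3LYP-D3(BJ)/def2-SVP in the gas phase that comes to 52.3 kcal/mol. Set against it, the blind forecast of 33.0 kcal/mol for the barrier in electronic energy above the minimum at the reactant end of the path at ωB97M-V/def2-TZVP//B3LYP-D3(BJ)/def2-SVP in the gas phase was 19.3 kcal/mol too low.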